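A: Here is the step as drawn: `O=[N+]([O-])c1cccc(/[CH:9]=[CH:4]/[CH2:1][SiH3:3])c1>>O=[N+]([O-])c1cccc([C@H:9]([CH:4]=[CH2:1])[SiH3:3])c1`. On the left, the silyl group, with Si3 and its three hydrogens, sits on C1, a methylene carbon. C1 is bonded to C4, which carries one hydrogen, and C4 is joined to C9 by a double bond drawn trans. C9 carries one hydrogen and the aryl ring, and that ring bears a nitro group meta to the chain.

B: And on the right?

A: The silyl group sits on C9, which keeps its hydrogen and the aryl ring and is now a stereocentre. C4 still stands next to C9, and C1 has become a terminal methylene end.

B: Which bonds have to change?

A: Si3-C9 forms and Si3-C1 breaks. C1-C4 rises to a double bond, and C4-C9 drops to a single bond. The three carbons C1, C4 and C9 make up the chain along which Si3 moves.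

B: Does anything change at the ring?

A: In the drawing the aryl ring and the nitro group stay as they are, and the ring is attached to C9 on both sides. Si3 keeps its three hydrogens as well.

B: What class of step is that?

A: The step drawn here, read from left to right, is a 1,3-silyl shift of an allylsilane.

B: What are the terms for the energies and the bonds?

A: The level is B3LYP-D3(BJ)/def2-SVP in the gas phase and the energies are given in electronic energy, unless something else is named; a barrier is counted from the minimum at the reactant end of the path. The bond orders are of Wiberg's kind, in the IAO basis.

B: Then follow Si3 along the path, with its contacts to C9 and C1. Where do those two stand at the first point?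

A: 1% into the stretch of the path in which the bonds change, the electronic energy at B3LYP-D3(BJ)/def2-SVP in the gas phase stands at 19.1 kcal/mol above the minimum at the reactant end of the path; Si3-C9 is 2.78 Å long (bond order 0.04), Si3-C1 is 1.94 Å long (0.82).

B: Where does the transition state lie?

A: The transition state comes at 53% of the stretch of the path in which the bonds change. For Si3 and its two carbons, 53% into the stretch of the path in which the bonds change, the electronic energy at B3LYP-D3(BJ)/def2-SVP in the gas phase stands at 47.4 kcal/mol above the minimum at the reactant end of the path; Si3-C9 is 2.34 Å long (bond order 0.24), Si3-C1 is 2.43 Å long (0.21). The point at 53% of that stretch is not the path's end: its energy stands 40.8 kcal/mol above the minimum at the product end of the path. The calculation gives a reaction energy in electronic energy between the minima at the two ends of the path at B3LYP-D3(BJ)/def2-SVP in the gas phase that comes to 6.6 kcal/mol.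

B: How high is the climb from the reactant end?

A: The step has a barrier in electronic energy above the minimum at the reactant end of the path at B3LYP-D3(BJ)/def2-SVP in the gas phase that comes to 47.4 kcal/mol. Beside it stands a barrier in electronic energy above the minimum at the reactant end of the path at ωB97M-V/def2-TZVP//B3LYP-D3(BJ)/def2-SVP in the gas phase that comes to 46.8 kcal/mol.

B: And by bond order, how far along is the transition state?

A: The two forming and breaking bonds have made 53% of their change in bond order at the transition state, on average: by that measure (under 40% early, over 60% late) it is central; where it lies on the way, in per cent of the stretch, is another measure.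

B: Do Si3-C1 and Si3-C9 change together or one after the other?

A: Along the path Si3-C9 lags behind Si3-C1. Si3-C1 is half changed at 35% of the stretch of the path in which the bonds change, and Si3-C9 is half changed at 67% of that stretch.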